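I start with the drawing: `C/[N:1]=[CH:9]/[CH-:8][N+:5]#[C:4]c1ccc(C(F)(F)F)cc1>>C[n:1]1[cH:9][cH:8][n:5][c:4]1-c1ccc(C(F)(F)F)cc1`. A methyl group sits on N1. N1 has a double bond to C9. C9 carries one hydrogen and is bonded to C8. C8 carries one hydrogen and the formal negative charge. The neighbour of C8 is N5, which carries the formal positive charge and has a triple bond to C4. C4 carries a benzene ring with a trifluoromethyl group in the para position. I read N1, C9, C8, N5 and C4 as an open chain of five atoms. Its two ends are N1 and C4. In the product these five atoms stand in a five-membered ring, with the methyl group still on N1 and the benzene ring still on C4.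

As drawn, from left to right, this step is a ring closure of a C-imidoyl nitrile ylide to an imidazole.

One bond forms as drawn, and I fix on it: C4-N1 is the new bond.

Now the calculation. The saddle point and the minima on both sides were optimised at B3LYP-D3(BJ)/def2-SVP. Every other level here is a single point on those structures. What does leaving the geometry's own level do to the barrier? How far does the number differ at each other level? What do the barriers themselves come to? I settle the order now: basis sets, then functionals. The level is B3LYP-D3(BJ)/def2-SVP in the gas phase, the energies are given in electronic energy and a barrier is counted from the reactant at its lowest located minimum, unless something else is named.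

I begin by keeping the name of the functional and changing the basis set. From B3LYP-D3(BJ)/def2-SVP to B3LYP-D3(BJ)/6-31G(d)//B3LYP-D3(BJ)/def2-SVP the barrier, counted from the reactant at its lowest located minimum, moves by 0.2 kcal/mol: the two values count as about the same; both barriers are in electronic energy in the gas phase. I take the next basis set. From B3LYP-D3(BJ)/def2-SVP to B3LYP-D3(BJ)/def2-TZVP//B3LYP-D3(BJ)/def2-SVP the barrier, counted from the reactant at its lowest located minimum, moves by 0.1 kcal/mol: the two values count as about the same; both barriers are in electronic energy in the gas phase.

Now I keep that last basis set and change the name of the functional, three times. The next step on my way is this one: from B3LYP-D3(BJ)/def2-SVP to PBE0-D3(BJ)/def2-TZVP//B3LYP-D3(BJ)/def2-SVP the barrier, counted from the reactant at its lowest located minimum, moves by 0.3 kcal/mol: the two values count as about the same; both barriers are in electronic energy in the gas phase. I go on to the next name. From B3LYP-D3(BJ)/def2-SVP to ωB97M-V/def2-TZVP//B3LYP-D3(BJ)/def2-SVP the barrier, counted from the reactant at its lowest located minimum, moves by 0.6 kcal/mol: the two values count as about the same; both barriers are in electronic energy in the gas phase. One name remains. From B3LYP-D3(BJ)/def2-SVP to ωB97X-D/def2-TZVP//B3LYP-D3(BJ)/def2-SVP the barrier, counted from the reactant at its lowest located minimum, moves by 0.9 kcal/mol: the two values count as about the same; both barriers are in electronic energy in the gas phase.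

That settles the shifts, and I turn to the barriers themselves, in the same order. For the closure of the ring, keeping the structures of the saddle point and of the minima on both sides as B3LYP-D3(BJ)/def2-SVP gave them, the barrier in electronic energy above the reactant at its lowest located minimum in the gas phase is 1.6 kcal/mol at B3LYP-D3(BJ)/def2-SVP, 1.8 kcal/mol at B3LYP-D3(BJ)/6-31G(d), 1.7 kcal/mol at B3LYP-D3(BJ)/def2-TZVP, 1.3 kcal/mol at PBE0-D3(BJ)/def2-TZVP, 2.2 kcal/mol at ωB97M-V/def2-TZVP and 2.5 kcal/mol at ωB97X-D/def2-TZVP.

Now the whole step, from `C/N=C/[CH-][N+]#Cc1ccc(C(F)(F)F)cc1` to `Cn1ccnc1-c1ccc(C(F)(F)F)cc1`, in the same order again. I begin at the geometry's own level, with a reaction energy that comes to -58.7 kcal/mol between the reactant and the product, each at its lowest located minimum, in electronic energy at B3LYP-D3(BJ)/def2-SVP in the gas phase. The change of basis set brings a reaction energy that comes to -58.5 kcal/mol between the reactant and the product, each at its lowest located minimum, in electronic energy at B3LYP-D3(BJ)/6-31G(d)//B3LYP-D3(BJ)/def2-SVP in the gas phase. The next basis set brings a reaction energy that comes to -56.1 kcal/mol between the reactant and the product, each at its lowest located minimum, in electronic energy at B3LYP-D3(BJ)/def2-TZVP//B3LYP-D3(BJ)/def2-SVP in the gas phase. The first of the other functionals brings a reaction energy that comes to -64.1 kcal/mol between the reactant and the product, each at its lowest located minimum, in electronic energy at PBE0-D3(BJ)/def2-TZVP//B3LYP-D3(BJ)/def2-SVP in the gas phase. The second brings a reaction energy that comes to -66.6 kcal/mol between the reactant and the product, each at its lowest located minimum, in electronic energy at ωB97M-V/def2-TZVP//B3LYP-D3(BJ)/def2-SVP in the gas phase. The third brings a reaction energy that comes to -65.0 kcal/mol between the reactant and the product, each at its lowest located minimum, in electronic energy at ωB97X-D/def2-TZVP//B3LYP-D3(BJ)/def2-SVP in the gas phase.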